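`c1cc([C@@H:4]([O:9][CH:8]=[CH2:3])[CH:2]=[CH2:6])ccn1`

The ring of atoms in which the bonds change is a chair of six at the saddle point, made up of C3, C8, O9, C4, C2 and C6, and the reaction as drawn is `c1cc([C@@H:4]([O:9][CH:8]=[CH2:3])[CH:2]=[CH2:6])ccn1>>c1cc(/[CH:4]=[CH:2]\[CH2:6][CH2:3][CH:8]=[O:9])ccn1`.

The step drawn here, read from left to right, is a Claisen-type [3,3]-sigmatropic rearrangement of an allyl vinyl or allyl aryl ether, sulfide or amine.

The reactant `[CH2:3]=[CH:8][O:9][C@@H:4]([CH:2]=[CH2:6])c1ccncc1` is an ether, with O9 joining two carbon groups. On one side, C8 bears O9 and one hydrogen and is double-bonded to the methylene end C3. On the other side stands C4, a stereocentre bearing one hydrogen, a vinyl group in which C2 is double-bonded to the methylene end C6, and a pyridine ring attached through the ring carbon opposite the nitrogen. In the step, C3-C6 forms and O9-C4 breaks. C8-O9 rises to a double bond, and so does C4-C2, while C3-C8 and C2-C6 each drop to a single bond. The product `[O:9]=[CH:8][CH2:3][CH2:6]/[CH:2]=[CH:4]\c1ccncc1` is an aldehyde at C8, its methylene groups C3 and C6 are joined, and its new alkene carries the pyridine ring on C4, cis to C6 as drawn.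

Measured from the reactant at its lowest located minimum, the two barriers share one level, B3LYP-D3(BJ)/def2-SVP in the gas phase, which also gave geometries and harmonic frequencies; in this class one molecule passes through the saddle point. To the electronic barrier is added the change in zero-point energy, the energy that a molecule's vibrations keep even at absolute zero. This step's barrier is 25.8 kcal/mol in electronic energy and 24.8 kcal/mol with zero-point energy: a correction of -1.0 kcal/mol. -1.4 kcal/mol is the median correction over 2,211 of the class's steps, and -1.8 kcal/mol to -0.9 kcal/mol holds four in five of them; the step told here lies inside that range. With 1.4 kcal/mol taken off, the electronic barrier met the barrier with zero-point energy within 0.5 kcal/mol in at least four of five counted steps; the same serves for a further step of the class. Here: 25.8 kcal/mol less 1.4 kcal/mol leaves 24.4 kcal/mol, against 24.8 kcal/mol computed: 0.4 kcal/mol apart, inside the margin.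

How often such an estimate holds was counted on some computed cases of the class; for further cases it may hold less often.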